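Faced with `Fc1c(F)c(F)c(S[C:7]([O:2][CH2:5][CH:3]=[CH2:4])=[S:8])c(F)c1F>>Fc1c(F)c(F)c(S[C:7](=[O:2])[S:8][CH2:4][CH:3]=[CH2:5])c(F)c1F`, the forecaster thought first of the trade the step would make: the thiocarbonyl would turn into a carbonyl, and a weak oxygen-allyl bond would give way to a sulfur-allyl bond. As drawn, from left to right, this step is a concerted [3,3] rearrangement of an O-allylic thiono compound to the S-allylic thiolo compound.

The drawing fixes the cast. C7 carries the sulfur of the pentafluorophenylthio group, the thione sulfur S8 and the oxygen O2. O2 is bonded to C5, and C5, C3 and C4 make up the allyl chain. Six atoms take part: S8, C7, O2, C5, C3 and C4. The bond O2-C5 breaks and the new bond S8-C4 forms. C7-O2 rises to a double bond while S8-C7 drops to a single bond. In the chain, C5-C3 rises to a double bond while C3-C4 drops to a single bond.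

The forecaster reasoned that this trade would make the step clearly downhill. That should pull the transition state toward the reactant side. The breaking oxygen-carbon bond should then be stretched, though not by a great deal. The new sulfur-carbon contact should still be long, and the forecaster reasoned that the size of sulfur and its intrinsically long bonds would add to that.

For the barrier, the forecaster assumed that the pentafluorophenylthio group would withdraw electron density from C7. That withdrawal should stabilise negative charge on S8 and O2 in a slightly polar transition state, and it should lower the barrier somewhat beside a plain alkyl group in that place. The path in question runs through a boat. The forecaster judged that a boat would bring the ends of the ring into an eclipsed, repulsive arrangement that would cost energy relative to a chair. That cost should keep the barrier noticeably above that of a simple shift, though the step should remain thermally accessible. The forecaster concluded that the transition state would be early, and it guessed one figure for the barrier and one distance each for O2-C5 and S8-C4.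

As to the energies, the level is ωB97M-V/def2-TZVP//B3LYP-D3(BJ)/def2-SVP in the gas phase and the energies are given in free energy (low modes after Grimme, 1 atm), unless something else is named; a barrier is counted from the minimum at the reactant end of the path. The step as a whole comes with a reaction energy in free energy (low modes after Grimme, 1 atm) between the minima at the two ends of the path at ωB97M-V/def2-TZVP//B3LYP-D3(BJ)/def2-SVP in the gas phase that comes to -16.4 kcal/mol. The climb comes out as a barrier of 26.5 kcal/mol in free energy (low modes after Grimme, 1 atm) above the minimum at the reactant end of the path at ωB97M-V/def2-TZVP//B3LYP-D3(BJ)/def2-SVP in the gas phase. The blind forecast of 28.0 kcal/mol for the barrier in free energy (low modes after Grimme, 1 atm) above the minimum at the reactant end of the path at ωB97M-V/def2-TZVP//B3LYP-D3(BJ)/def2-SVP in the gas phase was 1.5 kcal/mol too high, which counts as a hit.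

The geometry is the next question, and the two bonds that form and break are the ones to read. On the oxygen side the optimised structures have an O2-C5 distance of 1.45 Å at the reactant end of the path and an O2-C5 distance of 1.91 Å at the transition state. The forecast of 1.98 Å for O2-C5 was 0.07 Å too long, which counts as a hit. The sulfur side has an S8-C4 distance of 1.85 Å at the product end of the path and an S8-C4 distance of 2.68 Å at the transition state. The forecast of 2.55 Å for S8-C4 was 0.13 Å too short, which counts as a hit.

Distances alone leave the electronic side of the ring unread, and a second scale is needed. The bond orders are of Wiberg's kind, in the IAO basis and the charges are IAO charges, at B3LYP-D3(BJ)/def2-SVP. The two bonds that form and break show a bond order of 0.41 for O2-C5 at the transition state and a bond order of 0.25 for S8-C4. Around C7 the calculation has a bond order of 1.45 for C7-O2 and a bond order of 1.43 for S8-C7. The allyl chain shows a bond order of 1.33 for C5-C3 and a bond order of 1.60 for C3-C4.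

Set against the two ends of the path, these values become progress. O2-C5 has made 53% of its change in bond order, while S8-C4 has made 25% of its change in bond order. At the transition state, O2-C5 is further along than S8-C4, and along the path O2-C5 changes before S8-C4. The saddle point has a single imaginary frequency of 369i cm-1. O2-C5 makes up 74% of the stretching of the two forming and breaking bonds in the imaginary mode, and S8-C4 makes up 26% of the stretching of the two forming and breaking bonds in the imaginary mode. The two bonds give a synchronicity of 0.65 at the transition state. Along the path the bonds change in one stage. On average the two forming and breaking bonds stand at 39% of their change in bond order at the transition state. As for the position of the saddle point on the path, the blind forecast that the transition state would be early holds: this is an early transition state.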